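`O=[C:2]1[CH:1]=[C:3](c2ccccc2)[C@H:4]1C1OCCO1>>O=[C:2]=[CH:1]/[C:3](c1ccccc1)=[CH:4]/C1OCCO1`

`O=[C:2]1[CH:1]=[C:3](c2ccccc2)[C@@H:4]1Oc1ccccc1>>O=[C:2]=[CH:1]/[C:3](c1ccccc1)=[CH:4]/Oc1ccccc1`

The pair shown is made of two reactions of a single class: from left to right as drawn, an electrocyclic ring opening of a cyclobutenone to a vinylketene each time.

The single change between the two structures is the group on C4: a 1,3-dioxolan-2-yl group in the 1,3-dioxolan-2-yl member, a phenoxy group in the phenoxy member. The left-hand side of each reaction is one molecule, a cyclobutenone whose four-membered ring runs through C2, C1, C3 and C4, with the carbonyl at C2, the ring double bond between C1 and C3, and a phenyl group on C3. The right-hand side is again one molecule, an open-chain vinylketene in which C4, C3, C1 and C2 form a chain, with the carbonyl oxygen at the C2 end. In both members the ring is opened at one place: C2-C4 breaks, and no new pair of atoms is bonded on the right-hand side. C2-C1 rises to a double bond, C3-C4 rises to a double bond, and C1-C3 drops to a single bond. In the left-hand molecule the varied group stands directly on C4, an atom of the bond that breaks. The 1,3-dioxolan-2-yl group is joined there through the ring carbon between its two oxygens, the phenoxy group through its oxygen. On the right-hand side the group stands on C4 as well, now the end atom of the double bond C3-C4 and three bonds from C2.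

Right-hand side less left-hand side, taken between the reactant and the product, each at its lowest located minimum: that is either member's reaction energy; which member has the lower, that is the more negative, reaction energy is said only for differences above 1.0 kcal/mol; reactants and products keep the structures optimised at B3LYP-D3(BJ)/def2-SVP, where their harmonic frequencies are computed as well; the four reaction energies are computed at B3LYP-D3(BJ)/def2-SVP for the gas phase; free energy is meant at 298.15 K, with each molecule as an ideal gas at 1 atm.

In electronic energy the reaction energy of the 1,3-dioxolan-2-yl member is 2.3 kcal/mol and that of the phenoxy member 0.9 kcal/mol; the two differ by 1.4 kcal/mol, with the phenoxy member the lower.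

The reaction energies in free energy are 0.2 kcal/mol (the 1,3-dioxolan-2-yl member) and -1.4 kcal/mol (the phenoxy member): a difference of 1.6 kcal/mol, and the phenoxy member lies lower.

The difference, the phenoxy member's reaction energy less the 1,3-dioxolan-2-yl member's, is itself a reaction energy: that of a formal exchange, the phenoxy member's reaction run forwards and the 1,3-dioxolan-2-yl member's run backwards.

The shifts from electronic energy to free energy are -2.1 kcal/mol (the 1,3-dioxolan-2-yl member) and -2.3 kcal/mol (the phenoxy member); the difference reads -1.4 kcal/mol in electronic energy and -1.6 kcal/mol in free energy and so changes by 0.2 kcal/mol.

From 256 reactions of this class 275 pairs were formed and counted: this change of the kind of energy shifts a reaction energy by 2.0 kcal/mol and the difference within a pair by 0.5 kcal/mol, median sizes; in eight pairs out of ten the difference changes by at most 1.0 kcal/mol; ranking is possible in electronic energy for 198 pairs: in free energy the ranking comes out the same in 188, opposite in none, too close to call in 10; that count includes this pair.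

Given a further pair from this class, take the difference in free energy to be its value in electronic energy: within 1.0 kcal/mol of that value eight times out of ten; the lower member stays the lower in 188 of 198 pairs that can be ranked; for a single reaction energy the median shift is 2.0 kcal/mol, two times the difference's 0.5 kcal/mol or more; whether the harmonic treatment is right in itself, these counts do not say.

In this pair the difference changes by 0.2 kcal/mol, within the rule's 1.0 kcal/mol; and the phenoxy member keeps the lower reaction energy from electronic energy to free energy.

How often such an estimate holds was counted on some computed cases of the class; for further cases it may hold less often.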